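Look at the reaction as drawn, `O=[C:5]1O[NH:9][NH:2][CH2:1]1>>[NH:2]=[CH2:1].O=[C:5]1O[NH:9]1`. What sits on and next to the reacting atoms? C5 carries a carbonyl oxygen and the ring oxygen, and its third neighbour is C1. C1 is a methylene carbon: it bears two hydrogens and is bonded to C5 and to N2. N2 and N9 each bear one hydrogen and are bonded to each other, and N9 is also bonded to the ring oxygen. Its class: steps of two public data sets, computed anew, in which bonds between the same elements form, break and change their order in the same pattern.

What is the reactant, then? You have a single five-membered ring: read round it and you pass C1, C5, the ring oxygen, N9 and N2, and so back to C1. The only group outside that ring is the carbonyl oxygen on C5. And what comes out? Two separate molecules: the small imine `C=N`, which is methanimine, and the three-membered ring `O=C1NO1`.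

Which bonds have to change to get from the one to the other? Cut the reactant at two places. C1-C5 breaks. N9-N2 breaks. That divides the ring into two fragments: one of C1 and N2, the other of C5, the ring oxygen and N9. What becomes of the loose ends? N9-C5 forms, and this new bond closes the three-membered ring of C5, N9 and the ring oxygen, with the carbonyl oxygen on C5 and the hydrogen on N9. C1-N2 rises to a double bond, with two hydrogens on C1 and one on N2. And the shape of the crossing point? At the saddle point the reacting atoms C1, N2, N9 and C5 form a ring of four atoms.

Barriers from the minimum at the reactant end of the path, in electronic energy, in the gas phase, on geometries optimised at B3LYP-D3(BJ)/def2-SVP. -0.6 kcal/mol: by so much this step's barrier moves from M06-2X/def2-TZVP, 93.1 kcal/mol, to ωB97M-V/def2-TZVP, 92.5 kcal/mol. For that change the class's median is -1.0 kcal/mol over 48 steps computed alike; eight of ten lie between -1.9 kcal/mol and 0.0 kcal/mol; this step lies inside that span. In eight of ten or more of these steps the class's median, added to the barrier at M06-2X/def2-TZVP, gave the barrier at ωB97M-V/def2-TZVP to within 1.0 kcal/mol: on a next step of the class computed alike allow for that much. This step's own sum, 92.1 kcal/mol, misses its barrier at ωB97M-V/def2-TZVP by 0.4 kcal/mol: within the allowance; without the median added the miss is 0.6 kcal/mol; this step is one of the 48 steps counted.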